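Bonds to make and break in `CCOC(=O)[C:2]#[CH:6].C[S:3][OH:5]>>CCOC(=O)/[CH:2]=[CH:6]/[S@@:3](C)=[O:5]`: O5-H5 breaks, H5 lands on C2 as the new C2-H5 bond, and S3 binds C6 through the new C6-S3 bond.

The alkyne is ethyl propiolate. C6 is its terminal carbon and carries a hydrogen of its own, and C2 is the inner alkyne carbon, bonded directly to the carbonyl carbon of the ester group. The ethyl group sits on the single-bonded oxygen of that ester. The other molecule is methanesulfenic acid: S3 carries a methyl group and O5, and O5 carries H5. On the sulfur side, that methyl group is the one carbon substituent next to the reacting atoms.

C2-C6, a triple bond as drawn, drops to a double bond. In the vinyl sulfoxide, C2 now bears the former H5 beside the ester group, C6 bears S3, and the new double bond is drawn (E), with the ester group and S3 on opposite sides. S3 is now a stereogenic sulfur, drawn with a double bond to O5.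

This reaction's class has a card (the numbers of one class's reactions, counted together), which rests on 43 reactions of our own computing; each is, as drawn, a syn addition of a sulfenic acid to an alkyne over five centres, giving the vinyl sulfoxide; all of them pair a terminal alkyne with methanesulfenic acid or another sulfenic acid; the card takes, of each reaction, the path that forms the new stereogenic double bond in the (E) form. From member to member of the card the group on the triple bond and the group on the sulfur of a sulfenic acid change; as drawn they differ in nothing else. The setting: electronic energy, ωB97M-V/def2-TZVP//B3LYP-D3(BJ)/def2-SVP, the gas phase; a barrier is measured from the separated molecules. The card's median barrier is 14.5 kcal/mol, and eight of ten of its barriers lie between 9.9 kcal/mol and 17.8 kcal/mol. As an estimate for a member left out, the median of the others has a mean absolute error of 2.6 kcal/mol; for 42% of the members it lies within two kcal/mol. Left out in its turn, this reaction is given 14.6 kcal/mol. This reaction's own calculation finds a barrier of 7.6 kcal/mol. Of the card's barriers eight in ten fill a range, and this one lies under its lower end. Estimate and calculation lie 7.0 kcal/mol apart, the estimate too high; on the mean the card errs by 2.6 kcal/mol, so this miss is the larger. At the saddle point, C2-H5: between 1.41 Å and 1.57 Å in eight of ten of the card's reactions, 1.49 Å by the card's estimate, 1.63 Å in the calculation; C6-S3: between 2.28 Å and 2.38 Å in eight of ten of the card's reactions, 2.33 Å by the card's estimate, 2.25 Å in the calculation; O5-H5: between 1.09 Å and 1.19 Å in eight of ten of the card's reactions, 1.14 Å by the card's estimate, 1.07 Å in the calculation.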